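`CO[B:2](OC)[CH2:5][C:7](c1ccc(C#N)cc1)=[O:3]`

The question is how the barrier and the transition state of this step respond when the 4-cyanophenyl group on C7 is replaced by a 2-furyl group. The 4-cyanophenyl member starts from `CO[B:2]([CH2:5][C:7](=[O:3])c1ccc(C#N)cc1)OC`: C5 carries the boron atom B2 with its two methoxy groups, and C7 carries O3 and the ring. The 2-furyl member starts from `COB(CC(=O)c1ccco1)OC` and differs in that ring alone. The step is drawn as `CO[B:2](OC)[CH2:5][C:7](c1ccc(C#N)cc1)=[O:3]>>CO[B:2](OC)[O:3][C:7](c1ccc(C#N)cc1)=[CH2:5]`. B2-O3 forms and B2-C5 breaks, while C5-C7 rises to a double bond and C7-O3 drops to a single bond. The varied group sits on C7, an atom that gains and loses no bond to boron, next to C5 and O3, the two atoms between which boron moves.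

The forecaster expected the 4-cyanophenyl group to stabilize the partial carbanion character developing at C5 as B2-C5 breaks. It reasoned that the 2-furyl group would stabilize the ketone reactant and disfavor negative charge on the fragment C5-C7-O3. The forecaster judged the departure of boron from carbon to be the harder part of the shift. It argued that stabilizing the developing enolate should matter more than any loss of basicity at O3. The forecaster expected the 4-cyanophenyl member to have the lower barrier, and it pictured a gap limited by passage through one ring and a carbonyl.

The level is ωB97M-V/def2-TZVP//B3LYP-D3(BJ)/def2-SVP in the gas phase, the energies are given in electronic energy and a barrier is counted from the minimum at the reactant end of the path, unless something else is named. The blind forecast that the 4-cyanophenyl member would have the lower barrier does not hold: the barrier in electronic energy above the minimum at the reactant end of the path at ωB97M-V/def2-TZVP//B3LYP-D3(BJ)/def2-SVP in the gas phase for the 4-cyanophenyl member, 27.5 kcal/mol, is higher than that for the 2-furyl member, 24.4 kcal/mol. As to magnitude, the blind forecast of 1.5 kcal/mol for the gap by which the 4-cyanophenyl member would lie below the other, both barriers taken in electronic energy above the minimum at the reactant end of the path at ωB97M-V/def2-TZVP//B3LYP-D3(BJ)/def2-SVP in the gas phase, came out 4.6 kcal/mol too large. From one member to the other, the barrier in electronic energy above the minimum at the reactant end of the path at ωB97M-V/def2-TZVP//B3LYP-D3(BJ)/def2-SVP in the gas phase of the 4-cyanophenyl member lies 3.1 kcal/mol above that of the 2-furyl member.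

The two transition states come next. By bond order is meant the Wiberg bond order in the IAO basis, at B3LYP-D3(BJ)/def2-SVP. The bond that boron leaves is the first to examine: the share of its change in bond order that B2-C5 has made at the transition state of the 4-cyanophenyl member, 46%, is larger than that at the transition state of the 2-furyl member, 38%. Turning to the bond that boron makes with O3, the two members are about the same in the mean share of their change in bond order that the two forming and breaking bonds have made and the share of its change in bond order that B2-O3 has made, all at the transition state. B2-O3 is further along than B2-C5 at the transition state of the 2-furyl member. On how evenly the bonds change, the synchronicity at the transition state of the 2-furyl member, 0.78, is smaller than that at the transition state of the 4-cyanophenyl member, 0.86. Along the path as a whole, the transition state is central in both members.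

Both products carry B2 on O3 and a methylene end on C7, as in `C=C(OB(OC)OC)c1ccco1`. As for where the step ends, the reaction energy in electronic energy between the minima at the two ends of the path at ωB97M-V/def2-TZVP//B3LYP-D3(BJ)/def2-SVP in the gas phase for the 4-cyanophenyl member, -10.5 kcal/mol, is lower than that for the 2-furyl member, -8.7 kcal/mol.

The calculation also has a barrier for the 4-cyanophenyl member of 29.7 kcal/mol in electronic energy above the minimum at the reactant end of the path at B3LYP-D3(BJ)/def2-SVP in the gas phase. Beside it stands a barrier for the 2-furyl member of 25.6 kcal/mol in electronic energy above the minimum at the reactant end of the path at B3LYP-D3(BJ)/def2-SVP in the gas phase.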